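The question: in `C[S@H+:3][Si-:6](C1CCC1)C1CCC1>>C[S:3][SiH:6](C1CCC1)C1CCC1`, which bonds have to be made and broken, and what stands on each side of the arrow as drawn? The step drawn here, read from left to right, is a shift of a hydrogen from sulfur to silicon in the Lewis adduct of a silylene with a single thiol molecule, the second half of the insertion into the S-H bond, computed in the gas phase. The bond Si6-H3 has to be made and the bond S3-H3 has to be broken. H3 is the atom that changes partner: on the left it is bonded to S3, on the right to Si6. The reactant, `C[SH+:3][Si-:6](C1CCC1)C1CCC1`, is a single molecule that carries two formal charges of opposite sign, a plus on S3 and a minus on Si6, and its net charge is zero. S3 has three bonds as drawn, one to H3, one to a methyl carbon and one to Si6. Si6 also has three bonds as drawn, and none of them is to hydrogen; two of them go to cyclobutyl groups. Each cyclobutyl group is a ring of four carbon atoms. The product, `C[S:3][SiH:6](C1CCC1)C1CCC1`, is again a single molecule, and it carries no formal charge on any atom. S3 now has two bonds, to the methyl carbon and to Si6, and its hydrogen is gone. Si6 now has four bonds, the new one being Si6-H3. The geometries, the harmonic frequencies and the energies all come from one level, B3LYP-D3(BJ)/def2-SVP in the gas phase; the class is one in which one molecule becomes another; both reaction energies are differences between the reactant and the product, each at its lowest located minimum, product side less reactant side; each species counts as an ideal gas at 1 atm, 298.15 K; what is called the entropy term is minus the temperature times the change of entropy: plus where entropy is lost, minus where it is gained. In electronic energy the reaction energy is -51.3 kcal/mol, in free energy -50.5 kcal/mol: this step's correction comes to +0.8 kcal/mol. The entropy term alone comes to +0.4 kcal/mol: as many molecules leave as entered, and what changes is mostly vibration; zero-point energy and thermal enthalpy account for the other +0.4 kcal/mol of the correction. Over all 17,607 computed steps in which one molecule becomes another, whatever their class, none larger than 26 non-hydrogen atoms, the median correction is +0.1 kcal/mol, four in five from -1.6 kcal/mol to +3.1 kcal/mol; where no class is known, the rule by the count of molecules adds nothing to the electronic reaction energy; keep a margin of 3.0 kcal/mol. +1.3 kcal/mol is the median correction of 141 counted steps of this one class; four in five of them lie from +0.5 kcal/mol to +2.2 kcal/mol; this step lies inside that range. On a further step of the class the estimate of the reaction energy in free energy is its electronic reaction energy plus 1.3 kcal/mol, with a margin of 0.9 kcal/mol (that range's widest reach from the median: at least four in five of the counted corrections are inside that margin); both margins are on the correction between the two kinds of energy, neither on the level's own error; 0.9 kcal/mol on a median correction of 1.3 kcal/mol: more than half: what the class adds for a further step is the direction of the correction more than a number. Here the rule by the count of molecules leaves -51.3 kcal/mol as it stands, and the calculation gives -50.5 kcal/mol: a gap of 0.8 kcal/mol, inside that rule's margin of 3.0 kcal/mol. The class's rule, worked likewise: -51.3 kcal/mol plus 1.3 kcal/mol gives -50.0 kcal/mol, and that lies 0.5 kcal/mol from the computed -50.5 kcal/mol, inside the class's margin of 0.9 kcal/mol; on this step the class's rule is the closer of the two.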